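The question is which bonds change in the step `COC(=O)O[C:5]1=[CH:2][CH:9]=[CH:8][CH2:3][S:4](=O)(=O)[CH2:7]1>>COC(=O)O[C:5](/[CH:2]=[CH:9]\[CH:8]=[CH2:3])=[CH2:7].O=[S:4]=O`, and how large its barrier is.

The step drawn here, read from left to right, is a cheletropic loss of sulfur dioxide from a 2,7-dihydrothiepine 1,1-dioxide to a hexa-1,3,5-triene whose middle double bond is cis along the chain.

C3-S4 and C7-S4 have to be broken. The reactant, `COC(=O)O[C:5]1=[CH:2][CH:9]=[CH:8][CH2:3][S:4](=O)(=O)[CH2:7]1`, is a seven-membered ring that runs C5, C2, C9, C8, C3, S4, C7 and back to C5. S4 bears two oxygens and stands between the two ring methylene carbons, C3 and C7, each of which carries two hydrogens. C5 is bonded to C7 by a single bond and to C2 by a double bond, and it bears the oxygen of a methyl carbonate group. C2, C9 and C8 each carry one hydrogen, and C9 is double-bonded to C8. C3-C8, C5-C7 and C9-C2 each rise to a double bond, while C8-C9 and C2-C5 each drop to a single bond. The product `[CH2:3]=[CH:8]/[CH:9]=[CH:2]\[C:5](=[CH2:7])OC(=O)OC` is an open chain with C3 and C7 as its two methylene ends, and S4 with its two oxygens makes up `O=S=O`.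

In this class one molecule passes through the saddle point; its barriers here are measured from the reactant at its lowest located minimum, at B3LYP-D3(BJ)/def2-SVP, gas phase, on that level's own geometries and harmonic frequencies. No vibration is ever at rest; what all of them keep at absolute zero is the zero-point energy, and its change enters the barrier. With zero-point energy the barrier of this step reads 15.8 kcal/mol, in electronic energy 18.6 kcal/mol: they differ by the correction, -2.8 kcal/mol. -2.7 kcal/mol is the median correction over 109 of the class's steps, and -3.0 kcal/mol to -2.5 kcal/mol holds four in five of them; the step told here lies inside that range. On a further step of the class take 2.7 kcal/mol off the electronic barrier and keep a margin of 0.3 kcal/mol: that held in at least four of five counted steps. What the median correction gives here, 15.9 kcal/mol, misses the computed 15.8 kcal/mol by 0.1 kcal/mol: inside the margin. B3LYP-D3(BJ)/def2-SVP puts this step's electronic barrier too low: on the same geometries ωB97M-V/def2-TZVP gives 34.8 kcal/mol.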